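In `C[c:7]1[n:3][n:8][n:2](-c2ccccc2Cl)[n:4]1>>C[C:7]#[N+:4][N-:2]c1ccccc1Cl.[N:3]#[N:8]`, the bonds that have to be broken are C7-N3 and N2-N8, and none has to be made between atoms that start apart. As drawn, from left to right, this step is a loss of dinitrogen from a 2,5-disubstituted tetrazole to a nitrile imine.

The reactant, `C[c:7]1[n:3][n:8][n:2](-c2ccccc2Cl)[n:4]1`, is a five-membered ring of one carbon and four nitrogens. Running round it from the carbon, the ring atoms are C7, N3, N8, N2 and N4, and N4 closes the ring back onto C7. Two of these ring atoms carry substituents. C7 bears a methyl group, and N2 bears a phenyl ring with a chlorine on the carbon next to the one attached to N2. N3, N8 and N4 bear no substituent, and the reactant as drawn has no formal charges.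

Each of the two bonds that break joins a substituted ring atom to an unsubstituted one: C7 is parted from N3, and N2 from N8. Opening the ring at these two places frees N3 and N8 as a separate molecule, `N#N`, with a triple bond between them. The other product, `C[C:7]#[N+:4][N-:2]c1ccccc1Cl`, is an open chain in which C7 has a triple bond to N4, N4 carries a formal positive charge, and N2 carries a formal negative charge. The methyl group, the phenyl ring and its chlorine take no part in the bonds that change.

Gas phase, electronic energies, barriers from the reactant at its lowest located minimum; the geometries come from B3LYP-D3(BJ)/def2-SVP. At B3LYP/def2-SVP this step's barrier is 35.6 kcal/mol, at B3LYP-D3(BJ)/def2-SVP 35.5 kcal/mol: a move by -0.1 kcal/mol. Among the 171 steps of its class computed alike the median move is -0.1 kcal/mol; between -0.6 kcal/mol and +0.2 kcal/mol lie eight of ten: this step lies inside that span. The class's median move, -0.1 kcal/mol, is small: what counts on a next step of this class computed alike is the allowance: the barrier at B3LYP/def2-SVP with the median added came within 0.5 kcal/mol of the barrier at B3LYP-D3(BJ)/def2-SVP in eight of ten or more of these steps. For this step the sum is 35.5 kcal/mol and the barrier at B3LYP-D3(BJ)/def2-SVP 35.5 kcal/mol: 0.0 kcal/mol apart, within the allowance; taken as it is, the barrier at B3LYP/def2-SVP misses that at B3LYP-D3(BJ)/def2-SVP by 0.1 kcal/mol; this step is itself among the 171 steps counted.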